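`Cl[C:7]([CH:6]=[C:4]=[O:2])=[O:10].[CH2:3]=[O:9]>>Cl[C:7]1=[CH:6][C:4](=[O:2])[O:9][CH2:3][O:10]1`

`Cl[C:7]([CH:6]=[C:4]=[O:2])=[O:10].FC(F)(F)[CH:3]=[O:9]>>FC(F)(F)[C@@H:3]1[O:10][C:7](Cl)=[CH:6][C:4](=[O:2])[O:9]1`

One class holds both reactions shown: taken from left to right as drawn, either one is a [4+2] cycloaddition of an alpha-oxoketene with a carbonyl compound to a 1,3-dioxin-4-one.

Same in both: the left-hand side holds the alpha-oxoketene `Cl[C:7]([CH:6]=[C:4]=[O:2])=[O:10]`, and the bond changes are identical, noted once here. The carbonyl partner on the left differs: `[CH2:3]=[O:9]` in the hydrogen member, `FC(F)(F)[CH:3]=[O:9]` in the trifluoromethyl member. Each right-hand side is one molecule with a six-membered ring: `Cl[C:7]1=[CH:6][C:4](=[O:2])[O:9][CH2:3][O:10]1` for the hydrogen member, `FC(F)(F)[C@@H:3]1[O:10][C:7](Cl)=[CH:6][C:4](=[O:2])[O:9]1` for the trifluoromethyl member. Going round the ring: C7, C6, C4, O9, C3, O10. Two new bonds close it, O10-C3 and C4-O9. No pair of atoms bonded on the left is separated on the right; what is gone are three double bonds. C3-O9 drops to a single bond, O10-C7 drops to a single bond, and C6-C4 drops to a single bond, while C7-C6 rises to a double bond. The one changed group is on C3, a carbon whose bonds change: double-bonded to O9 on the left, bonded to both O9 and O10 on the right. The hydrogen member has a hydrogen at that position, the trifluoromethyl member a trifluoromethyl group, directly on C3 on both sides of the reaction.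

The reaction energies compared are electronic ones, for the gas phase; right-hand side less left-hand side, taken between the separate, relaxed molecules of the two sides: that is either member's reaction energy; which member has the lower, that is the more negative, reaction energy is said only for differences above 1.0 kcal/mol; the four numbers rest on the structures optimised at B3LYP-D3(BJ)/def2-SVP.

For the reaction energy at M06-2X/def2-TZVP the calculation returns -28.0 kcal/mol for the hydrogen member and -25.5 kcal/mol for the trifluoromethyl member; the hydrogen member's reaction energy is the lower of the two, by 2.5 kcal/mol.

Taken at ωB97M-V/def2-TZVP, the reaction energy is -25.1 kcal/mol in the hydrogen member's case and -22.9 kcal/mol in the trifluoromethyl member's; the hydrogen member's reaction energy is the lower of the two, by 2.2 kcal/mol.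

Run the trifluoromethyl member's reaction forwards and the hydrogen member's backwards, on paper: the energy of that exchange is the trifluoromethyl member's reaction energy less the hydrogen member's.

On going from M06-2X/def2-TZVP to ωB97M-V/def2-TZVP the reaction energy of the hydrogen member shifts by +2.9 kcal/mol, the one of the trifluoromethyl member by +2.6 kcal/mol; the difference between the two changes by 0.3 kcal/mol, from +2.5 kcal/mol to +2.2 kcal/mol.

In this class, where 828 pairs of 470 reactions are counted, a reaction energy shifts by 1.9 kcal/mol in the median, a difference by 0.3 kcal/mol (sizes only); eight in ten differences change by 0.5 kcal/mol at most; ranking is possible at M06-2X/def2-TZVP for 571 pairs: at ωB97M-V/def2-TZVP the ranking comes out the same in 531, opposite in none, too close to call in 40; the pairs counted for the class include this pair.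

If a further pair from the class is to be judged, estimate the difference at ωB97M-V/def2-TZVP by the one at M06-2X/def2-TZVP; eight times out of ten the two lie within 0.5 kcal/mol; the lower member stays the lower in 531 of 571 pairs that can be ranked; for a single reaction energy the median shift is 1.9 kcal/mol: at least twice a difference's 0.3 kcal/mol; the 0.5 kcal/mol reflects how the differences scatter, not how accurate either level is.

Carried over unchanged, this pair's difference would be off by 0.3 kcal/mol, within the 0.5 kcal/mol allowed; the hydrogen member stays the lower member, at M06-2X/def2-TZVP and at ωB97M-V/def2-TZVP.

How often such an estimate holds was counted on some computed cases of the class; for further cases it may hold less often.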